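Notes for later, one step. Bonds to make and break, labels on the reacting atoms: `C[C@@H:1]1[CH:8]=[C:3](c2ccccc2)[O:6]1>>C/[CH:1]=[CH:8]/[C:3](c1ccccc1)=[O:6]`. As drawn, from left to right, this step is a four-electron ring opening of a 2H-oxete. O6-C1 breaks, and no new pair of atoms gets bonded. In the drawing, bond orders change as well: O6-C3 rises to a double bond, C8-C1 rises to a double bond, and C3-C8 drops to a single bond. The reactant is a four-membered ring of O6, C1, C8 and C3, with its double bond between C3 and C8. C1 carries a methyl group and a hydrogen, and it is a stereocentre with its configuration drawn. C8 carries one hydrogen. C3 carries the phenyl group. The product is an open-chain enone: the methyl group on C1, then the double bond from C1 to C8, then C3 as a ketone carbon with O6 as its oxygen and the phenyl group on it. The new double bond is drawn trans, with the methyl group on C1 and the benzoyl unit on C8 on opposite sides. C1 is no stereocentre in the product. One level serves throughout, B3LYP-D3(BJ)/def2-SVP, and the energies are electronic; the structures are the gas-phase ones throughout, and a solvent model is laid on them in single-point calculations; as its zero a barrier has the reactant at its lowest located minimum. This step's barrier is 21.4 kcal/mol in a conductor-like polarizable continuum model of acetonitrile and 21.7 kcal/mol in the SMD (solvation model based on density) continuum model of acetonitrile: the change of model shifts the barrier by +0.3 kcal/mol. With 318 steps of this class counted, the shift of the barrier has +0.3 kcal/mol as its median and +0.1 kcal/mol to +0.5 kcal/mol as the span of eight in ten; this step, itself counted, lies within that span. Should a further step of the class come up, the barrier in the SMD model of acetonitrile is estimated as the one in the conductor-like model of acetonitrile plus 0.3 kcal/mol, the margin being 0.2 kcal/mol, the span's greatest distance from the median; the margin takes up the spread of the shift: how near a continuum model comes to a real solvent is another matter; the margin of this class is larger than half of its median shift (0.2 kcal/mol against 0.3 kcal/mol): in eight of ten counted steps the barrier shifts the same way, by +0.1 kcal/mol at one end and +0.5 kcal/mol at the other. Put to this step, the rule gives 21.4 kcal/mol plus 0.3 kcal/mol, or 21.7 kcal/mol: to the tenth the barrier computed in the SMD model of acetonitrile; without the 0.3 kcal/mol of the rule the gap is 0.3 kcal/mol.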